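Put a carbonyl group in front of a dipole with carbon at one end and sulfur at the other: which carbonyl atom bonds to which end?

Start with the partners. The dipole is `FC(F)(F)[C:2]#[N+:3][S-:5]`. A trifluoromethyl group sits on C2, C2 is triple-bonded to N3, and N3 is joined to S5, the end of the chain. As drawn, N3 carries the positive formal charge and S5 the negative one. The ketone is `C1C[C:8](=[O:4])C1`. Its ring has four members. C8 is the carbonyl carbon and O4 the carbonyl oxygen.

The dipole offers C2 and S5, the ketone offers C8 and O4, and there are two ways to pair them. Take the carbon to dipole sulfur path, drawn as `FC(F)(F)[C:2]#[N+:3][S-:5].C1C[C:8](=[O:4])C1>>FC(F)(F)[C:2]1=[N:3][S:5][C:8]2(CCC2)[O:4]1`. Here C8 goes to S5 and O4 goes to C2. The new bonds are C2-O4 and S5-C8, and the new ring in `FC(F)(F)[C:2]1=[N:3][S:5][C:8]2(CCC2)[O:4]1` runs through C2, N3, S5, C8 and O4. In that product C8 carries oxygen and sulfur.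

The carbon to dipole carbon path: this way round is one of two ways in which these two partners could add; calculation alone does not settle which way such partners take in an experiment.

Its reaction is `FC(F)(F)[C:2]#[N+:3][S-:5].C1C[C:8](=[O:4])C1>>FC(F)(F)[C:2]1=[N:3][S:5][O:4][C:8]12CCC2`. Here C8 goes to C2 and O4 goes to S5. The new bonds are C2-C8 and S5-O4, and the new ring in `FC(F)(F)[C:2]1=[N:3][S:5][O:4][C:8]12CCC2` runs through C2, N3, S5, O4 and C8. In that product C8 carries oxygen and carbon, and S5 sits between N3 and O4. Both products have a double bond between C2 and N3 and a single bond between C8 and O4.

The drawings stop there, and three questions stay open. How long are the new bonds at each transition state? How high is each barrier? What sets the two transition states apart?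

Begin with the carbon to dipole sulfur path. Its optimised saddle point has lengths of 1.87 Å for C2-O4 and 2.76 Å for S5-C8 at the transition state of the carbon to dipole sulfur path. Distances alone say little about how much bonding has happened, and for that we need a bond order. The bond orders are of Wiberg's kind, in the IAO basis, at B3LYP-D3(BJ)/def2-SVP. In those terms, on average the two forming bonds stand at 31% of their change in bond order at the transition state of the carbon to dipole sulfur path.

Now the other pairing. Its optimised saddle point has lengths of 2.02 Å for C2-C8 and 2.47 Å for S5-O4 at the transition state of the carbon to dipole carbon path. Again in bond order terms, on average the two forming bonds stand at 35% of their change in bond order.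

Both paths start from the same two molecules, and that lets us put the two barriers on one scale. The level here is ωB97M-V/def2-TZVP//B3LYP-D3(BJ)/def2-SVP in the gas phase and the kind of energy electronic energy, save where another is named; a barrier is measured from the separated molecules. Set side by side in the calculation, going from the carbon to dipole sulfur path to the carbon to dipole carbon path raises the barrier in electronic energy above the separated molecules at ωB97M-V/def2-TZVP//B3LYP-D3(BJ)/def2-SVP in the gas phase by 10.1 kcal/mol, from 6.6 kcal/mol to 16.7 kcal/mol. The carbon to dipole sulfur path is favoured over the carbon to dipole carbon path, of the paths computed.

What about the products once they have relaxed? For these two ring systems, the reaction energy in electronic energy between the separate, relaxed molecules of the two sides at ωB97M-V/def2-TZVP//B3LYP-D3(BJ)/def2-SVP in the gas phase on the carbon to dipole sulfur path, -45.4 kcal/mol, is lower than that on the carbon to dipole carbon path, -33.7 kcal/mol.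

Now to the transition states themselves, one question at a time. How much of the bond making has happened on each path? The mean share of their change in bond order that the two forming bonds have made at the transition state of the carbon to dipole sulfur path, 31%, and that at the transition state of the carbon to dipole carbon path, 35%, are about the same.

Do the two new bonds of a path move as a pair, or does one run on alone? The synchronicity at the transition state of the carbon to dipole sulfur path, 0.93, is larger than that at the transition state of the carbon to dipole carbon path, 0.82. Bond by bond, C2-O4 and S5-C8 are about equally far along at the transition state of the carbon to dipole sulfur path.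

Where do the saddle points stand between the starting molecules and the products? The transition state is early in both paths.

One check remains for anyone who reads these numbers at the bench. What do the two barriers look like with the method that supplied the geometries? The barrier in electronic energy above the separated molecules at B3LYP-D3(BJ)/def2-SVP in the gas phase on the carbon to dipole carbon path, 12.1 kcal/mol, is higher than that on the carbon to dipole sulfur path, 4.7 kcal/mol.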